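A: The forecaster could see the two drawn structures, `C=C(C)C(=O)/C(N)=N/C` and `C=C(C)C1(N)C(=O)N1C`, and the list of bonds that change. It had the level and the medium, and no number of the calculation.

B: What do the drawings alone say?

A: With labels the step is `C=[C:6](C)[C:8](=O)/[C:3](N)=[N:7]/C>>C=[C:6](C)[C:3]1(N)[N:7](C)[C:8]1=O`. C6 carries the methylene end and a methyl group. C3-C6 forms, C8-N7 forms, and C8-C6 breaks. The product has a ring of three atoms, C3, N7 and C8, and C8 keeps its oxygen.

B: And how did the reasoning go from there?

A: The forecaster pictured C6 bridging C8 and C3 while N7 swings in to C8. It reasoned that the small ring of the product costs energy while the open reactant keeps its conjugation, so the step should run against the energy. From that the forecaster inferred that the transition state would lie on the product side. It expected the barrier to be pushed up for the same reason.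

B: The two distances?

A: The forecaster thought that C8-C6 should be clearly stretched, since C6 would still be partly bonded to both carbons. It expected C8-N7 to be shorter than a nonbonded contact but longer than the final ring bond.

B: Then the geometry. Where does C6 stand at the saddle point?

A: The reacting atoms form a ring of four atoms there. Starting from C8-C6 at 1.49 Å at the reactant end of the path, the optimised saddle point has C8-C6 at 2.13 Å at the transition state. On this distance, the forecast of 2.05 Å for C8-C6 is 0.08 Å shorter than the calculated value and counts as a hit.

B: And the nitrogen?

A: The same structure shows C8-N7 at 1.57 Å, against C8-N7 at 1.33 Å at the product end of the path. The blind forecast of 1.95 Å for C8-N7 at the transition state is 0.38 Å longer than the calculated value.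

B: How far have the bonds come, by bond order?

A: A word on definitions: the bond orders are of Wiberg's kind, in the IAO basis and the charges are IAO charges, at B3LYP-D3(BJ)/def2-SVP. By that measure C8-C6 has covered 73% of the way to its product bond order at the transition state, and C8-N7 has covered 59% of the way to its product bond order. For the new carbon-carbon bond, C3-C6 has covered 26% of the way to its product bond order.

B: The average?

A: In the calculation, the three forming and breaking bonds have made 52% of their change in bond order on average. As to the place of the saddle point, the blind forecast that the transition state would be late does not hold: the transition state is central.

B: Now the energies. On what footing?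

A: The convention: energies are given in electronic energy at M06-2X/def2-TZVP//B3LYP-D3(BJ)/def2-SVP in the gas phase, unless something else is named, and a barrier is counted from the minimum at the reactant end of the path. Between the two ends the calculation finds a reaction energy of 23.8 kcal/mol in electronic energy between the minima at the two ends of the path at M06-2X/def2-TZVP//B3LYP-D3(BJ)/def2-SVP in the gas phase.

B: How high is the climb?

A: The other functional on the same geometries gives a barrier in electronic energy above the minimum at the reactant end of the path at ωB97M-V/def2-TZVP//B3LYP-D3(BJ)/def2-SVP in the gas phase that comes to 98.8 kcal/mol. The path has a barrier in electronic energy above the minimum at the reactant end of the path at M06-2X/def2-TZVP//B3LYP-D3(BJ)/def2-SVP in the gas phase that comes to 96.9 kcal/mol.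

B: And against that?

A: The blind forecast of 39.0 kcal/mol for the barrier in electronic energy above the minimum at the reactant end of the path at M06-2X/def2-TZVP//B3LYP-D3(BJ)/def2-SVP in the gas phase lies 57.9 kcal/mol under the calculated value.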